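I start with the drawings. The nitro diene `[CH2:8]=[CH:9]/[CH:7]=[CH:6]/[N+](=O)[O-]` and the trifluoromethyl diene `[CH2:8]=[CH:9]/[CH:7]=[CH:6]/C(F)(F)F` each meet the same partner, `[CH2:2]=[CH:1]C(N)=O`. In that partner the amide group sits on C1, and C2 is the bare methylene end. Each diene runs C6, C7, C9, C8, with C8 as its methylene end. C6 carries the nitro group in one member and the trifluoromethyl group in the other. That is the one change. It sits directly on C6, an atom that gains a bond.

I write down what must happen. Two bonds form, C8-C2 and C6-C1. C9-C7 rises to a double bond. C8-C9, C7-C6 and C2-C1 each drop to a single bond. The new ring holds six atoms. I follow the exo path in each member, with the amide carbonyl s-cis to the C2-C1 double bond.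

What would the change do? The forecaster reasoned that the diene would have to supply electrons from its occupied orbital to the empty orbital of the amide partner. A nitro group should pull that occupied orbital down strongly and weaken the overlap. It should also make C8 electrophilic, and C8 would then have to bond to C2, an electrophilic end as well. The forecaster argued that the nitro group would also give up its conjugation as C6 rehybridized. The forecaster judged that the trifluoromethyl group would withdraw without conjugation and polarize the diene less. The forecaster expected the trifluoromethyl member to have the lower barrier and put a figure on the gap.

Barriers are counted from the separated molecules; unless something else is named they are given in electronic energy, in the gas phase, at ωB97M-V/def2-TZVP//B3LYP-D3(BJ)/def2-SVP. The blind forecast that the trifluoromethyl member would have the lower barrier does not hold: the barrier in electronic energy above the separated molecules at ωB97M-V/def2-TZVP//B3LYP-D3(BJ)/def2-SVP in the gas phase for the trifluoromethyl member, 16.5 kcal/mol, is higher than that for the nitro member, 15.2 kcal/mol. As for the size of the gap, the blind forecast of 3.0 kcal/mol for the gap by which the trifluoromethyl member would lie below the other, both barriers taken in electronic energy above the separated molecules at ωB97M-V/def2-TZVP//B3LYP-D3(BJ)/def2-SVP in the gas phase, came out 4.3 kcal/mol too large. In the calculation, the barrier in electronic energy above the separated molecules at ωB97M-V/def2-TZVP//B3LYP-D3(BJ)/def2-SVP in the gas phase of the nitro member lies 1.3 kcal/mol below that of the trifluoromethyl member.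

Next I open each transition state. The charges are IAO charges and the bond orders are of Wiberg's kind, in the IAO basis, at B3LYP-D3(BJ)/def2-SVP. The transition state is early in both members.

The group stands on C6. The bond I ask about is C6-C1, then C8-C2. How do the two compare in the nitro member? C8-C2 is further along than C6-C1 at the transition state of the nitro member. Now the other member. At the transition state of the trifluoromethyl member, C6-C1 is less advanced than C8-C2.

I set the two members side by side. The two members are about the same in the share of its change in bond order that C8-C2 has made, the share of its change in bond order that C6-C1 has made, the charge on C8, the charge on C2 and the charge on C1, all at the transition state.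

That leaves C6 itself, the atom that carries the change. The charge on C6 at the transition state of the trifluoromethyl member, -0.20 e, is more negative than that at the transition state of the nitro member, -0.11 e.

Where does the step end? The reaction energy in electronic energy between the separate, relaxed molecules of the two sides at ωB97M-V/def2-TZVP//B3LYP-D3(BJ)/def2-SVP in the gas phase for the trifluoromethyl member, -49.0 kcal/mol, and that for the nitro member, -49.6 kcal/mol, are about the same.

Finally I check the geometry's own level, where the barrier in electronic energy above the separated molecules at B3LYP-D3(BJ)/def2-SVP in the gas phase for the trifluoromethyl member, 8.3 kcal/mol, is higher than that for the nitro member, 6.7 kcal/mol.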